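What could the forecaster see? The drawing, and nothing else. The reaction as drawn is `CO/[CH:6]=[CH:5]/[CH:2]=[CH:7]/C.FC(F)[CH:3]=[O:8]>>CO[C@H:6]1[CH:5]=[CH:2][C@@H:7](C)[O:8][C@H:3]1C(F)F`. As drawn, from left to right, this step is a hetero-Diels-Alder reaction of a diene with a heterodienophile. Partner A is `C/[CH:7]=[CH:2]/[CH:5]=[CH:6]/OC`, which bears C2, C5, C6 and C7, and partner B is `[O:8]=[CH:3]C(F)F`, which bears C3 and O8. Any length, bond order or energy along the path lay out of the forecaster's sight.

What can anyone read from the drawing? C6 bears the methoxy group, C7 the methyl group and C3 the difluoromethyl group. Two bonds must form, C6-C3 and C7-O8, so the atoms C6, C5, C2, C7, O8 and C3 close a ring of six atoms. In the product C5-C2 rises to a double bond, C6-C5 and C2-C7 drop to single bonds, and C3-O8 drops to a single bond.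

The forecaster reasoned that the methoxy group and the methyl group would push electron density into the diene. It mistakenly judged C6 to be the most nucleophilic end of that diene; that end is in fact C7, the one far from the methoxy group. The difluoromethyl group was thought to pull density from C3 and make that carbon strongly electrophilic. The forecaster concluded that this pairing of C6 with C3 should lower the barrier compared with an unactivated pair. It argued that so strong a polarisation should make the transition state markedly asynchronous. The forecaster pictured C6-C3 going ahead, and it expected C7-O8 to trail far behind, with the oxygen only loosely approaching C7. The forecaster assumed that both forming bonds would still be long and that the ring would be far from closed, and that the transition state would therefore sit early on the path.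

A sceptic starts by asking what kind of path this is. The calculation locates a saddle point with a single imaginary frequency of 512i cm-1, and the path has a single stage.

How long is the carbon-carbon bond at that saddle point? The optimised structure has C6-C3 at 2.03 Å at the transition state, and the forecast of 2.05 Å for C6-C3 is 0.02 Å longer than the calculated value and counts as a hit.

The carbon-oxygen bond needs the same check. Here the computed distance is C7-O8 at 2.00 Å: the forecast of 2.55 Å for C7-O8 is 0.55 Å longer than the calculated value.

A distance means little without its end point, so where do these two bonds finish? The path closes with C6-C3 at 1.55 Å at the product end of the path and C7-O8 at 1.43 Å.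

Lengths alone leave open how much bonding has taken place, and that calls for a second measure. The bond orders are of Wiberg's kind, in the IAO basis and the charges are IAO charges, at B3LYP-D3(BJ)/def2-SVP. Along the chain of partner A the saddle point shows a bond order of 1.46 for C5-C2 at the transition state, a bond order of 1.30 for C6-C5 and a bond order of 1.40 for C2-C7. Partner B contributes a bond order of 1.40 for C3-O8. The forming bonds come in at a bond order of 0.46 for C6-C3 and a bond order of 0.36 for C7-O8. How far have these two come? C6-C3 has covered 48% of the way to its product bond order, and C7-O8 has covered 38% of the way to its product bond order. The two forming bonds have made 43% of their change in bond order on average. The blind forecast that the transition state would be early does not hold: the transition state is central.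

That leaves the height of the climb, and a height has no meaning until its terms are fixed. The level is ωB97M-V/def2-TZVP//B3LYP-D3(BJ)/def2-SVP in the gas phase, the energies are given in electronic energy and a barrier is counted from the separated molecules, unless something else is named. What does the step yield overall? The calculation arrives at a reaction energy of -29.9 kcal/mol between the separate, relaxed molecules of the two sides, in electronic energy at ωB97M-V/def2-TZVP//B3LYP-D3(BJ)/def2-SVP in the gas phase.

Which frontier pairing is the closer one? Here the gap from the HOMO of partner A to the LUMO of partner B at B3LYP-D3(BJ)/def2-SVP, 3.6 eV, is smaller than the gap from the HOMO of partner B to the LUMO of partner A at B3LYP-D3(BJ)/def2-SVP, 7.6 eV.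

What goes into the height at the level of the geometry? The 27.4 kcal/mol of electronic energy to distort partner A, the 17.7 kcal/mol of electronic energy to distort partner B and the electronic interaction energy of -31.7 kcal/mol between them add up to the barrier of 13.4 kcal/mol in electronic energy above the separated molecules at B3LYP-D3(BJ)/def2-SVP in the gas phase.

Does a surrounding medium matter to that figure? Taking acetonitrile as the test, going from the gas phase to the SMD (solvation model based on density) continuum model of acetonitrile at B3LYP-D3(BJ)/def2-SVP, in electronic energy, raises the barrier, counted from the separated molecules, by 1.1 kcal/mol.

One method is a single witness, so the last thing to ask is how the barrier looks across several of them. Keeping the structures of the saddle point and of the minima on both sides as B3LYP-D3(BJ)/def2-SVP gave them, the barrier in electronic energy above the separated molecules in the gas phase is 13.4 kcal/mol at B3LYP-D3(BJ)/def2-SVP, 17.9 kcal/mol at M06-2X/6-311+G(d,p), 15.2 kcal/mol at M06-2X/6-31G(d), 20.6 kcal/mol at ωB97X-D/6-311+G(d,p) and 20.5 kcal/mol at ωB97M-V/def2-TZVP. The blind forecast of 16.0 kcal/mol for the barrier in electronic energy above the separated molecules at ωB97M-V/def2-TZVP//B3LYP-D3(BJ)/def2-SVP in the gas phase lies 4.5 kcal/mol under the calculated value.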